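`CC(=O)[N-:3]/[N+:9](C)=[N:2]/C.[CH:5]#[CH:8]`

An acetyl group on N3, a methyl group on N9 and a methyl group on N2 are what the nitrogen chain carries in `CC(=O)[N-:3]/[N+:9](C)=[N:2]/C.[CH:5]#[CH:8]>>CC(=O)[N:3]1[N:9](C)[N:2](C)[CH:5]=[CH:8]1`. The step drawn here, read from left to right, is a 1,3-dipolar cycloaddition of an azimine to an alkyne.

The azimine, `C/[N:2]=[N+:9](\C)[N-:3]C(C)=O`, is an open chain of three nitrogen atoms, running N3, N9, N2. N3 is one terminal atom of the chain. It carries the formal negative charge, and its acetyl group is attached through the carbonyl carbon, so a carbonyl group stands directly next to this nitrogen. N9, the central atom, carries the formal positive charge and a methyl group. As drawn, it has a single bond to N3 and a double bond to N2. N2, the other terminal atom, carries a methyl group and no formal charge. The alkyne, `[CH:5]#[CH:8]`, consists of two carbon atoms, C5 and C8, joined by a triple bond, with one hydrogen on each and no other substituent.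

Two bonds form between the molecules. N2-C5 joins the methyl-bearing terminal nitrogen to one alkyne carbon, and N3-C8 joins the acetyl-bearing terminal nitrogen to the other. Within the azimine, N2-N9 drops to a single bond. Within the alkyne, C5-C8 drops to a double bond. N9 takes part in neither new bond, and no bond breaks as drawn. The drawn structures name the bonds that change and leave the sequence of those changes open.

The product, `CC(=O)[N:3]1[CH:8]=[CH:5][N:2](C)[N:9]1C`, is new in its five-membered ring, closed through N2-C5 and N3-C8. It has no formal charges; N3 bears the acetyl group, N9 and N2 each bear a methyl group, and C5 and C8 each bear one hydrogen.

Both barriers count from the separated molecules, at B3LYP-D3(BJ)/def2-SVP, with geometries and harmonic frequencies of that level, as ideal gases at 298.15 K and 1 atm each; in this class two molecules meet at the saddle point. Added here are the changes in zero-point energy and thermal enthalpy and the entropy term, which is minus the temperature times the change in entropy. 8.0 kcal/mol in electronic energy, 20.6 kcal/mol in free energy: a correction of +12.6 kcal/mol. The entropy term alone comes to +12.2 kcal/mol: at the saddle point two molecules move as one unit, and free motion has turned into vibration. Four in five of 338 counted reactions of the class show a correction from +12.1 kcal/mol to +14.7 kcal/mol, median +13.7 kcal/mol; here it lies inside that range. Among these reactions a correction of +13.7 kcal/mol brought the electronic barrier to the one in free energy, within a margin of 1.6 kcal/mol, in at least four cases in five. For this reaction the sum is 21.7 kcal/mol, the computed barrier 20.6 kcal/mol: a gap of 1.1 kcal/mol, inside the margin.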